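How much of this reaction could someone work out from the drawing alone, and how far off was that person in the end?

Start with what the forecaster had in hand: the two structures, the product, the bonds that change and what was being asked. The forecaster saw no number from the calculation. Here is the step as it was drawn: `O=c1o[cH:8][cH:6][cH:5][cH:9]1.c1coc([C:3]#[CH:7])c1>>O=C1O[C@H:8]2[CH:6]=[CH:5][C@@H:9]1[CH:7]=[C:3]2c1ccco1`. As drawn, from left to right, this step is a Diels-Alder reaction of a 2-pyrone with an alkyne. Partner A is `O=c1[cH:9][cH:5][cH:6][cH:8]o1`, which bears C5, C6, C8 and C9, and partner B is `[CH:7]#[C:3]c1ccco1`, which bears C3 and C7.

Read the drawing slowly. The ring of partner A runs from the carbonyl carbon through the ring oxygen to C8, then on through C6, C5 and C9, and back to the carbonyl carbon. Partner B ends in a triple bond: C7 carries a hydrogen and C3 carries the furyl group. Two bonds form, C9-C7 and C8-C3. In the product C8, C6, C5, C9, C7 and C3 close into a ring, and the ester group bridges C8 and C9. C5-C6 rises to a double bond, while C9-C5 and C6-C8 drop to single bonds. The product keeps a double bond between C7 and C3.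

Now the forecaster's reasoning, in short. The forecaster reasoned that the ring of partner A would act as a four-carbon unit across C8, C6, C5 and C9. It reasoned that this ring would pay a price for losing its delocalization. The forecaster thought that the stiff triple bond would make partner B a poor partner. From those two costs the forecaster inferred a number for the barrier.

The lengths came from a second line of thought. The forecaster mistakenly pictured C8 as electron-rich through the ring oxygen and C9 as electron-poor through the carbonyl, when in a 2-pyrone those groups make C9 the electron-rich end and C8 the electron-poor one. It reasoned that the furyl group would polarize partner B, with C7 as the nucleophilic end and C3 as the electrophilic one. Following its mistaken picture of partner A, the forecaster expected C7 to reach toward C9 first and make C9-C7 the shorter forming bond. It expected C8-C3 to be the longer one because C3 would have a weaker electronic drive. The forecaster guessed a length for each of the two. The forecaster expected a central transition state.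

Now to the calculation, with one convention for all that comes: barriers are counted from the complex of the two partners; unless something else is named they are given in free energy (harmonic, 1 atm), in the gas phase, at ωB97M-V/def2-TZVP//B3LYP-D3(BJ)/def2-SVP. Look at the frontier orbitals of the two partners, where the gap from the HOMO of partner B to the LUMO of partner A at B3LYP-D3(BJ)/def2-SVP, 4.3 eV, is smaller than the gap from the HOMO of partner A to the LUMO of partner B at B3LYP-D3(BJ)/def2-SVP, 5.8 eV.

Next, take the price of shape, which is what each partner pays to reach its form at the saddle point: the electronic distortion energy of partner A at B3LYP-D3(BJ)/def2-SVP in the gas phase, 18.1 kcal/mol, is larger than that of partner B, 14.7 kcal/mol. On the electronic ledger, the 18.1 kcal/mol of electronic energy to distort partner A, the 14.7 kcal/mol of electronic energy to distort partner B and the electronic interaction energy of -15.3 kcal/mol between them add up to the barrier of 17.5 kcal/mol in electronic energy above the separated molecules at B3LYP-D3(BJ)/def2-SVP in the gas phase.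

That ledger is one way of counting the climb. The calculation arrives, for the climb from the complex, at a 30.1 kcal/mol barrier in free energy (harmonic, 1 atm) above the complex of the two partners at ωB97M-V/def2-TZVP//B3LYP-D3(BJ)/def2-SVP in the gas phase. The blind forecast of 30.0 kcal/mol for the barrier in free energy (harmonic, 1 atm) above the complex of the two partners at ωB97M-V/def2-TZVP//B3LYP-D3(BJ)/def2-SVP in the gas phase came out 0.1 kcal/mol too low, which counts as a hit. Over the whole step, the two ends of the path are joined by a reaction energy in free energy (harmonic, 1 atm) between the minima at the two ends of the path at ωB97M-V/def2-TZVP//B3LYP-D3(BJ)/def2-SVP in the gas phase that comes to -28.0 kcal/mol.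

Turn now to the geometry of the saddle point, beginning with the bond that joins the carbonyl side of the ring to the terminal carbon. The optimised structure has C9-C7 at 2.20 Å at the transition state. The forecast of 2.12 Å for C9-C7 came out 0.08 Å too short, which counts as a hit. The partner bond, on the side of the ring oxygen, comes in with C8-C3 at 2.27 Å. The forecast of 2.45 Å for C8-C3 came out 0.18 Å too long. For scale, the path ends with C9-C7 at 1.52 Å at the product end of the path and C8-C3 at 1.53 Å.

How far have these bonds come? For that question you need one more definition: the charges are IAO charges and the bond orders are of Wiberg's kind, in the IAO basis, at B3LYP-D3(BJ)/def2-SVP. The two forming bonds show a bond order of 0.35 for C9-C7 at the transition state and a bond order of 0.31 for C8-C3. Around the ring of partner A stand a bond order of 1.45 for C5-C6, a bond order of 1.39 for C9-C5 and a bond order of 1.39 for C6-C8. The triple bond of partner B stands at a bond order of 2.35 for C7-C3. Between the two molecules, partner A has given up 0.04 e of charge at the transition state, and partner B has taken up 0.04 e of charge at the transition state.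

Last comes the look of the saddle point as a whole. C9-C7 has covered 35% of the way to its product bond order at the transition state, and C8-C3 has covered 32% of the way to its product bond order. On average the two forming bonds stand at 33% of their change in bond order. The blind forecast that the transition state would be central does not hold: this is an early transition state.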